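The bonds at stake are those of `C[C:5](=[CH2:9])[N-:6][N+:3]#[C:7]C>>C[C:5]1=[N:6][N:3]=[C:7](C)[CH2:9]1`. One new bond has to be made, C7-C9, which joins the methylene end of the vinyl group to the methyl-bearing carbon beside N3, and no bond is broken. The rest is a reshuffling of the drawn multiple bonds. N6-C5 rises to a double bond. C5-C9 drops to a single bond. C7-N3 is drawn triple on the left and double on the right. The formal charges on N6 and N3 vanish. The product is a neutral five-membered ring.

The step drawn here, read from left to right, is a 1,5-electrocyclisation of an N-vinyl nitrile imine.

What is open is the size of the barrier, and what the word barrier refers to here. How high does the saddle point stand above the reactant? Does that figure move when the bare electronic energy gives way to other kinds of energy? And from which starting point is it counted?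

What follows is electronic energy at ωB97M-V/def2-TZVP on geometries from B3LYP-D3(BJ)/def2-SVP in the gas phase wherever nothing else is named, with each barrier counted from the reactant at its lowest located minimum. For this saddle point the calculation finds a barrier in electronic energy above the reactant at its lowest located minimum at ωB97M-V/def2-TZVP//B3LYP-D3(BJ)/def2-SVP in the gas phase that comes to 14.6 kcal/mol. That figure is the starting entry in a series of kinds of energy, and each further term is taken up in turn.

Zero-point energy is the vibrational energy that a molecule retains in its vibrational ground state. With that term included, the saddle point carries a barrier in electronic energy with zero-point energy above the reactant at its lowest located minimum at ωB97M-V/def2-TZVP//B3LYP-D3(BJ)/def2-SVP in the gas phase that comes to 13.8 kcal/mol. Read as a shift, going from electronic energy to electronic energy with zero-point energy at B3LYP-D3(BJ)/def2-SVP in the gas phase moves the barrier, counted from the reactant at its lowest located minimum, by 0.8 kcal/mol, which counts as about the same. Enthalpy is the next entry, and here the computed value is a barrier in enthalpy above the reactant at its lowest located minimum at ωB97M-V/def2-TZVP//B3LYP-D3(BJ)/def2-SVP in the gas phase that comes to 13.2 kcal/mol. Seen the same way, going from electronic energy to enthalpy at B3LYP-D3(BJ)/def2-SVP in the gas phase lowers the barrier, counted from the reactant at its lowest located minimum, by 1.4 kcal/mol.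

Free energy comes next, and the calculation arrives at a barrier in free energy (harmonic, 1 atm) above the reactant at its lowest located minimum at ωB97M-V/def2-TZVP//B3LYP-D3(BJ)/def2-SVP in the gas phase that comes to 14.7 kcal/mol. Going from electronic energy to free energy (harmonic, 1 atm) at B3LYP-D3(BJ)/def2-SVP in the gas phase moves the barrier, counted from the reactant at its lowest located minimum, by 0.1 kcal/mol, which counts as about the same. The treatment of the low modes is a further choice, and it brings a barrier in free energy (low modes after Grimme, 1 atm) above the reactant at its lowest located minimum at ωB97M-V/def2-TZVP//B3LYP-D3(BJ)/def2-SVP in the gas phase that comes to 14.5 kcal/mol. The remaining choice is the standard state, which brings a barrier in free energy (harmonic, 1 M) above the reactant at its lowest located minimum at ωB97M-V/def2-TZVP//B3LYP-D3(BJ)/def2-SVP in the gas phase that comes to 14.7 kcal/mol. The same change, applied to the other treatment of the low modes, brings a barrier in free energy (low modes after Grimme, 1 M) above the reactant at its lowest located minimum at ωB97M-V/def2-TZVP//B3LYP-D3(BJ)/def2-SVP in the gas phase that comes to 14.5 kcal/mol.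

Then the starting point. The reactant is one molecule, so the count involves a single species. The path has a starting point of its own at its reactant end, and from it the calculation records a barrier in electronic energy above the minimum at the reactant end of the path at ωB97M-V/def2-TZVP//B3LYP-D3(BJ)/def2-SVP in the gas phase that comes to 14.6 kcal/mol.

Where the step leads remains. The step carries a -50.9 kcal/mol reaction energy in electronic energy between the minima at the two ends of the path at ωB97M-V/def2-TZVP//B3LYP-D3(BJ)/def2-SVP in the gas phase. The calculation also reports a -39.9 kcal/mol reaction energy in electronic energy between the minima at the two ends of the path at B3LYP-D3(BJ)/def2-SVP in the gas phase.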